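`c1ccc([N+:4](=[CH2:5])[O-:1])cc1.C1[CH:8]=[CH:9]1`

Which bonds around N4, O1, C5, C8 and C9 have to be made and broken in `c1ccc([N+:4](=[CH2:5])[O-:1])cc1.C1[CH:8]=[CH:9]1>>c1ccc([N:4]2[CH2:5][C@H:8]3C[C@H:9]3[O:1]2)cc1`? The step drawn here, read from left to right, is a 1,3-dipolar cycloaddition of a nitrone to an alkene.

Start with the left-hand molecule, `[CH2:5]=[N+:4]([O-:1])c1ccccc1`. What does it carry? C5 is a methylene end, double-bonded to N4. N4 bears the formal plus charge and has three neighbours: C5, O1 and a phenyl ring. O1 is bonded to N4 alone and bears the formal minus charge.

Now the partner, `[CH:9]1=[CH:8]C1`. You are looking at a ring of three carbons: C8 and C9 are joined by a double bond, each bears one hydrogen, and a methylene carbon bridges them. Nothing else sits on this ring.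

What has to happen? Two bonds form: C5-C8 joins the methylene end of the nitrone to one alkene carbon, and O1-C9 joins the oxygen to the other. C5-N4 drops to a single bond, and C8-C9 drops to a single bond. Does anything come apart? Every pair of atoms bonded on the left stays bonded on the right, and O1 and N4 are joined by a single bond in both drawings. At the saddle point the reacting atoms form a ring of five atoms, and the transition state is exo.

What is new in the product, `c1ccc([N:4]2[CH2:5][C@H:8]3C[C@H:9]3[O:1]2)cc1`? You now have a five-membered ring of N4, C5, C8, C9 and O1, fused to the three-membered ring through C8 and C9, and the formal charges are gone.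

Gas phase, electronic energies, barriers from the complex of the two partners; the geometries come from B3LYP-D3(BJ)/def2-SVP. Counted from the separated molecules this step's barrier at B3LYP-D3(BJ)/def2-SVP is negative, -2.1 kcal/mol: the two first bind to a complex 5.5 kcal/mol below them, and the saddle point still lies below where they started; so the barriers here count from that complex. The depth of the complex is no sharp number here: in a double-zeta basis close partners borrow each other's basis functions, and that lowers both the complex and the transition state by a few kcal/mol against the separated molecules. Between B3LYP-D3(BJ)/def2-SVP and B3LYP-D3(BJ)/def2-TZVP this step's barrier moves by +1.6 kcal/mol: from 3.4 kcal/mol to 5.0 kcal/mol. That move has a median of +2.5 kcal/mol in its class (386 steps computed alike) and runs from +1.7 kcal/mol to +3.1 kcal/mol in eight of ten: this step lies under the lower end of that span. The barrier at B3LYP-D3(BJ)/def2-SVP with the class's median added came within 0.8 kcal/mol of the barrier at B3LYP-D3(BJ)/def2-TZVP in eight of ten or more of these steps: allow for as much on a next step of the class. On this step itself 3.4 kcal/mol with the median added gives 5.9 kcal/mol, 0.9 kcal/mol from the 5.0 kcal/mol at B3LYP-D3(BJ)/def2-TZVP: outside that allowance; taken as it is, the barrier at B3LYP-D3(BJ)/def2-SVP misses that at B3LYP-D3(BJ)/def2-TZVP by 1.6 kcal/mol; this step is one of the 386 steps counted.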